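`C[C:1](=O)[C@@H:9](O)N/[N:4]=[CH:3]\C`

To make C1-C3 and C9-N4 and to break C9-C1 in `C[C:1](=O)[C@@H:9](O)N/[N:4]=[CH:3]\C>>C[C:1](=O)[C@@H:3](C)[N:4]1N[C@@H:9]1O`, how high is the barrier, and how far does it depend on the kind of calculation?

In this step, as in every member of its class, a carbon-carbon bond forms, a carbon-nitrogen bond forms, a carbon-carbon bond breaks and a carbon-nitrogen double bond becomes a single bond; the members are steps that start from one molecule, all from a public data set and recomputed here. The sorting looks at the changing bonds and at which of them share an atom, at nothing beyond in the molecule; the members hold up to 10 non-hydrogen atoms.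

Let us read the drawing patiently, beginning with the reactant, an open chain. C1 is the carbonyl carbon of an acetyl group, and C9-C1 ties it to C9. C9 carries a hydroxyl group, one hydrogen and a nitrogen with its own hydrogen. That nitrogen is bonded to N4, and N4 is joined by a double bond to C3, which bears a methyl group and one hydrogen; this end of the chain is a hydrazone. The reacting atoms are C1, C3, N4 and C9, and at the saddle point they form a ring of four atoms. C9-C1 breaks and C1-C3 forms, which moves the acetyl group from C9 to C3. C9-N4 forms, and C3-N4 drops to a single bond. New in the product is a diaziridine, a ring of three atoms made of N4, the nitrogen with its hydrogen, and C9. C9 now bears the ring's two nitrogens, the hydroxyl group and one hydrogen; N4 bears C3 outside the ring; C3 bears the acetyl group, the methyl group and one hydrogen.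

On geometries from B3LYP-D3(BJ)/def2-SVP throughout: electronic energies in the gas phase, with barriers from the minimum at the reactant end of the path. 96.6 kcal/mol at M06-2X/def2-TZVP, 97.4 kcal/mol at ωB97M-V/def2-TZVP: this step's barrier moves by +0.8 kcal/mol between the two. Among the 101 steps of its class computed alike the median move is +0.7 kcal/mol; between -1.2 kcal/mol and +2.2 kcal/mol lie eight of ten: this step lies inside that span. The class moves by +0.7 kcal/mol in the median, by less than its allowance; on a single step the median may help or not; for a next step of this class computed alike, add the class's median to its barrier at M06-2X/def2-TZVP and allow 1.9 kcal/mol either way for the barrier at ωB97M-V/def2-TZVP: it held in eight of ten or more of these steps. For this step the sum of 96.6 kcal/mol and the median is 97.3 kcal/mol; the barrier at ωB97M-V/def2-TZVP is 97.4 kcal/mol, 0.1 kcal/mol away, within the allowance; without the median the distance is 0.8 kcal/mol. This step belongs to the 101 steps counted.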